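What happens, bond by bond, in `CCC[C:4]#[N+:7][CH-:9][C:8](OC)=[O:5]>>CCC[c:4]1[n:7][cH:9][c:8](OC)[o:5]1`?

Start with the bonds. C4-O5 forms, and it is the one bond drawn as new; nothing is drawn as breaking. O5 is the carbonyl oxygen of the ester group, and C4 is the nitrile carbon, which bears the propyl group. C4-N7 is drawn triple on the left and stands inside the ring on the right. C8-O5 drops to a single bond, and C9-C8 gains double-bond character. As drawn, from left to right, this step is a ring closure of a C-acyl nitrile ylide to an oxazole. The product holds a five-membered ring, and the methoxy group stays on C8.

So what is open? How far apart are C4 and O5 at the saddle point, and how far have the neighbouring bonds moved there? What happens to the charge on the two atoms that join? How high is the climb, and where does the step end?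

Take the distance. The optimised structure places C4-O5 measuring 2.19 Å at the transition state, against C4-O5 measuring 1.38 Å at the product end of the path. By bond order is meant the Wiberg bond order in the IAO basis, by charge the IAO charge, at B3LYP-D3(BJ)/def2-SVP. As for progress, C4-O5 has made 21% of its change in bond order at the transition state. Around the ring, the saddle point has C9-C8 with a bond order of 1.21, C4-N7 with a bond order of 2.07 and C8-O5 with a bond order of 1.52. The transition state is early, and the path has a single stage.

Now the two atoms that join. The oxygen carries -0.50 e on O5 at the reactant end of the path and -0.50 e on O5 at the transition state. The carbon partner carries 0.05 e on C4 at the reactant end of the path and 0.17 e on C4 at the transition state.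

That leaves the energies. What follows is electronic energy at ωB97M-V/def2-TZVP on geometries from B3LYP-D3(BJ)/def2-SVP in the gas phase, with each barrier counted from the minimum at the reactant end of the path, wherever nothing else is named. The climb comes out as a barrier of 6.3 kcal/mol at ωB97M-V/def2-TZVP//B3LYP-D3(BJ)/def2-SVP in the gas phase, in electronic energy, above the minimum at the reactant end of the path. And where does the step end? The calculation arrives at a reaction energy of -26.7 kcal/mol at ωB97M-V/def2-TZVP//B3LYP-D3(BJ)/def2-SVP in the gas phase, in electronic energy, between the minima at the two ends of the path.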